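Which bonds of the step `COC(=O)[C:7]1=[CH:8][C@H:6]2C[C@@](C)([N+](=O)[O-])[C@@H:4]1[O:1][C:2]2=O>>COC(=O)[C:7]1=[CH:4][C@](C)([N+](=O)[O-])C[CH:6]=[CH:8]1.O=[C:2]=[O:1]` are made and broken, and what stands at its reacting atoms? As drawn, from left to right, this step is a retro-Diels-Alder loss of carbon dioxide from the bicyclic adduct of a 2-pyrone and an alkene. C6-C2 and C4-O1 are the two bonds that break. No pair of atoms that stands apart in the reactant is bonded on the product side; the new bonding lies between atoms already joined. C6-C8 rises to a double bond, C7-C4 rises to a double bond, C8-C7 drops to a single bond, and O1-C2 rises to a double bond. The reactant is a bridged lactone with C4 and C6 as its bridgeheads. One bridge is the double bond between C7 and C8, another is the lactone link of O1 and the carbonyl carbon C2, and the third is a methylene carbon, attached to C6, next to a carbon that bears a methyl group and a nitro group and is attached to C4. C7 carries the methyl ester group. C4 and C6 each bear one hydrogen, as does C8. The larger product is a ring of six carbons with two double bonds, a cyclohexadiene. In it, C4 and C8 flank C7, which holds the ester group; C6 lies next to the methylene carbon, and C4 lies next to the carbon with the methyl and nitro groups. The other product is carbon dioxide, made of C2, O1 and the carbonyl oxygen of the lactone. Electronic energies in the gas phase are used throughout; the two levels differ in how the energy is computed, not in the structures: the geometries are those of B3LYP-D3(BJ)/def2-SVP; a reaction energy is the difference between the separate, relaxed molecules of the two sides. This step's reaction energy is -4.2 kcal/mol at M06-2X/def2-TZVP and -2.4 kcal/mol at ωB97M-V/def2-TZVP: a shift of +1.8 kcal/mol. For this class (384 counted steps), the same change of level shifts the reaction energy by +1.8 kcal/mol in the median, by +1.4 kcal/mol to +2.4 kcal/mol in eight of ten; this step is among those counted and lies inside that span. For a further step in this class, the reaction energy at ωB97M-V/def2-TZVP is estimated as the one at M06-2X/def2-TZVP plus 1.8 kcal/mol, usually to within 0.6 kcal/mol, that span's farthest reach from its median; the margin tells how well the one level can stand in for the other in this class, not how accurate either is. Worked on this step, -4.2 kcal/mol plus 1.8 kcal/mol makes -2.4 kcal/mol: the value at ωB97M-V/def2-TZVP, to the tenth.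

How often such an estimate holds was counted on some computed cases of the class; for further cases it may hold less often.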